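Start with the groups on the reacting atoms, and you can read them straight off the drawing: `CCC(=O)c1ccc([C:6]2=[CH:1][C:10](=[O:4])[C:2](=[O:3])[O:5]2)cc1>>CCC(=O)c1ccc([C:6]([CH:1]=[C:10]=[O:4])=[O:5])cc1.[C-:2]#[O+:3]`. As drawn, from left to right, this step is a loss of carbon monoxide from a furan-2,3-dione to an alpha-oxoketene.

What sits on C6? A benzene ring, and that ring bears a propanoyl group in the para position. C6 also has a single bond to O5 and a double bond to C1, and C1 holds one hydrogen. What stands next to C1? C10, a ring carbon with a carbonyl oxygen, O4. C10 is joined to C2, which has its own carbonyl oxygen, O3, and C2 closes the five-membered ring through O5.

Which bonds break? Two of them: O5-C2 and C2-C10. These are the two bonds that hold C2 in the ring, and C2 and O3 make up the second product, carbon monoxide. There C2-O3 rises to a triple bond, with a negative formal charge on C2 and a positive one on O3. What becomes of O5? O5-C6 rises to a double bond, and O5 is now the oxygen of a ketone at C6. C1-C6 drops to a single bond, and C10-C1 rises to a double bond. In the organic product, C1, with its hydrogen, links the ketone carbon C6 to C10, and C10 has double bonds to C1 and to O4.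

The level is B3LYP-D3(BJ)/def2-SVP throughout, and the kind of energy is electronic; the geometries are those optimised in the gas phase, and a solvent model enters by single-point energies on them; barriers are heights above the reactant at its lowest located minimum. This step's barrier stands at 28.3 kcal/mol in the gas phase and at 30.1 kcal/mol in a conductor-like polarizable continuum model of toluene; that makes a shift of +1.8 kcal/mol. In the class as counted, 368 steps, the median shift of the barrier is +1.7 kcal/mol; eight of ten lie between +0.9 kcal/mol and +2.0 kcal/mol; this step belongs to those counted and lies within that span. If a further step of this class is in question, the barrier in the gas phase plus 1.7 kcal/mol serves as the estimate of the one in the conductor-like model of toluene, in most cases within 0.8 kcal/mol, the span's greatest distance from the median; such a margin leaves the continuum model's own error aside. On the present step 28.3 kcal/mol plus 1.7 kcal/mol comes out at 30.0 kcal/mol; in the conductor-like model of toluene the calculation finds 30.1 kcal/mol, and that leaves 0.1 kcal/mol, inside the margin; the barrier in the gas phase, left as it is, lies 1.8 kcal/mol from the value computed in the conductor-like model of toluene.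

How often such an estimate holds was counted on some computed cases of the class; for further cases it may hold less often.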